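`Clc1ccccc1-[c:9]1[n:3][n:4][cH:7][n:1][n:6]1.CO[C:2]#[CH:5]`

The bonds to be made, C9-C5 and C7-C2, and those to be broken are read from the labels of `Clc1ccccc1-[c:9]1[n:3][n:4][cH:7][n:1][n:6]1.CO[C:2]#[CH:5]>>CO[C:2]1=[CH:5][C@:9]2(c3ccccc3Cl)[N:3]=[N:4][C@H:7]1[N:1]=[N:6]2`.

The step drawn here, read from left to right, is a Diels-Alder reaction of an azine with an alkyne.

What are the two molecules on the left? The azine is a six-membered ring of two carbons, C9 and C7, and four nitrogens, N1, N3, N4 and N6. The alkyne is methoxyacetylene, with C2 and C5 joined by the triple bond.

What sits at the four reacting atoms? C9 bears an ortho-chlorophenyl group, and C7 bears a hydrogen. C2 bears the methoxy group through its oxygen, and C5 bears a hydrogen.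

What stands on the right? One molecule, a bicycle with C9 and C7 as its bridgeheads. Three bridges of two atoms each run between them: one of two carbons and two of two nitrogens. The drawing marks C9 and C7 as stereocentres.

Which bonds are new? Two bonds form. C9-C5 joins the aryl-bearing ring carbon to the hydrogen-bearing end of the alkyne, and C7-C2 joins the ring carbon with its hydrogen to the methoxy-bearing end.

Which bonds are gone? No bond breaks as drawn, and no atom leaves. C5-C2 is triple on the left and double on the right. N3-N4 and N6-N1 each rise to a double bond, while C9-N3, C9-N6, N4-C7 and N1-C7 drop to single bonds.

The class is one in which two molecules become one; the geometries, the harmonic frequencies and the energies all come from one level, B3LYP-D3(BJ)/def2-SVP in the gas phase; the two reaction energies told here are taken between the separate, relaxed molecules of the two sides, as the product side's energy less the reactant side's; each species counts as an ideal gas at 1 atm, 298.15 K; what is called the entropy term is minus the temperature times the change of entropy: plus where entropy is lost, minus where it is gained. In electronic energy the reaction energy is -48.8 kcal/mol, in free energy -31.1 kcal/mol: this step's correction comes to +17.7 kcal/mol. Two molecules end as one, so free motion has turned into vibration: the entropy term alone comes to +15.6 kcal/mol; zero-point energy and thermal enthalpy make up the other +2.1 kcal/mol of the correction. Over 30,148 computed steps of every class in which two molecules become one (up to 28 non-hydrogen atoms), the median correction is +18.1 kcal/mol, four in five from +16.0 kcal/mol to +19.8 kcal/mol; for a step whose class is not counted, that gives the rule by the count of molecules: electronic reaction energy plus 18.1 kcal/mol, margin 2.1 kcal/mol. The margin is too narrow for some kinds of joining, though, whose correction is only about 15 kcal/mol. +17.7 kcal/mol is the median correction of 182 counted steps of this one class; four in five of them lie from +15.7 kcal/mol to +19.3 kcal/mol; this step lies inside that range. Knowing the class sharpens the estimate: add 17.7 kcal/mol to the electronic reaction energy of a further step to reach the one in free energy, margin 2.0 kcal/mol, that range's farthest reach from its median, which covers at least four in five of the counted steps; it is the correction's spread that the margin measures: how accurate the reaction energy is at this level is another matter. Worked on this step, the rule by the count of molecules gives -30.7 kcal/mol; the calculation has -31.1 kcal/mol; the two lie 0.4 kcal/mol apart, inside the count's margin of 2.1 kcal/mol. The class's rule on this step: -48.8 kcal/mol plus 17.7 kcal/mol gives -31.1 kcal/mol, which is the computed value to the tenth; of the two the class's rule lands nearer.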